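Take the ring of five reacting atoms at the saddle point, the ring in which the bonds change, and read its atoms off this drawing: `CC(C)/[CH:6]=[S+:3]/[O-:9].C[CH:1]=[CH2:5]>>CC(C)[C@@H:6]1[S:3][O:9][CH2:5][C@@H:1]1C`. The step drawn here, read from left to right, is a 1,3-dipolar cycloaddition of a sulfine (a thiocarbonyl oxide) to an alkene. This sulfine has two forms, and this step starts from the one with the larger group on carbon across from the oxygen; its barrier and reaction energy count from that form alone. What are the two molecules? In the sulfine, C6 carries an isopropyl group and a hydrogen and is double-bonded to S3. S3 bears a formal positive charge and holds O9, which bears a formal negative charge. The alkene is propene: C1 carries the methyl group and a hydrogen, and C5 is its methylene end. Which bonds change? C6-C1 forms and O9-C5 forms. C6-S3 drops to a single bond, and C1-C5 drops to a single bond. The transition state is endo, with the methyl group on C1 as the reference group. What do you have in the product? You have a five-membered ring of one sulfur, one oxygen and three carbons, with no formal charge on S3 or O9. In this class two molecules meet at the saddle point; level, geometries and harmonic frequencies: B3LYP-D3(BJ)/def2-SVP; ideal gases, 298.15 K, 1 atm each; barriers count from the separated molecules. The Gibbs free energy of activation is the electronic barrier plus the changes in zero-point energy and thermal enthalpy, plus the entropy term, which is minus the temperature times the change in entropy. For this step the calculation gives 11.3 kcal/mol in electronic energy and 26.0 kcal/mol in free energy: its correction is +14.7 kcal/mol. The entropy term alone comes to +13.7 kcal/mol: at the saddle point two molecules move as one unit, and free motion has turned into vibration. Four in five of 491 counted steps of the class show a correction from +14.0 kcal/mol to +15.8 kcal/mol, median +14.9 kcal/mol; this step's correction lies inside that range. A margin of 0.9 kcal/mol around the electronic barrier plus 14.9 kcal/mol took in at least four in five of these steps: keep it for a further step. For this step the sum is 26.2 kcal/mol, the computed barrier 26.0 kcal/mol: a gap of 0.2 kcal/mol, inside the margin. Oxidised sulfur needs a larger basis than def2-SVP. With the geometries unchanged, a better level, ωB97M-V/def2-TZVP, gives this step an electronic barrier of 22.4 kcal/mol.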